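`CC[N+:8](=[CH2:6])[C-:5](C#N)[C:7](C(C)(C)C)=[O:1]>>CC[N:8]1[CH2:6][O:1][C:7](C(C)(C)C)=[C:5]1C#N`

`CC[N+:8](=[CH2:6])[C-:5](C#N)[C:7](C1CCCC1)=[O:1]>>CC[N:8]1[CH2:6][O:1][C:7](C2CCCC2)=[C:5]1C#N`

Read from left to right, both reactions drawn here are of one class: each is a ring closure of an acyl azomethine ylide to a 4-oxazoline.

The single change between the two structures is the group on C7: the tert-butyl member bears a tert-butyl group there, and the cyclopentyl member a cyclopentyl group. Each reactant is an acyl azomethine ylide. N8 carries an ethyl group and a formal positive charge and is double-bonded to the methylene carbon C6. N8 is also bonded to C5, which carries a formal negative charge and a cyano group. C5 is bonded to the carbonyl carbon C7, whose oxygen is O1. In the ring closure of both members, the methylene end C6 and the carbonyl oxygen O1 are joined: C6-O1 forms, and no bond breaks. In the same step, N8-C6 drops to a single bond, C7-O1 drops to a single bond, and C5-C7 rises to a double bond. The varied group stands directly on C7, an atom that keeps its bonds to O1 and C5 while their orders change, and next to O1, one end of the new bond. Each product is a neutral five-membered ring of one nitrogen, one oxygen and three carbons, with the ethyl group on nitrogen and the cyano group and the varied group on the two carbons of its double bond.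

Every barrier below is an electronic energy in the gas phase; each structure is the one optimised at B3LYP-D3(BJ)/def2-SVP, whatever the level of its energy; at 1.0 kcal/mol or less a gap counts as too close to call; either member's barrier starts from the reactant at its lowest located minimum.

At M06-2X/def2-TZVP one finds a barrier of 8.5 kcal/mol for the tert-butyl member and of 10.6 kcal/mol for the cyclopentyl member: the two lie 2.1 kcal/mol apart, and the tert-butyl member has the lower barrier.

At ωB97M-V/def2-TZVP, the tert-butyl member has a barrier of 5.8 kcal/mol and the cyclopentyl member one of 8.0 kcal/mol; between the two lies a gap of 2.2 kcal/mol, the tert-butyl member being the lower.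

The tert-butyl member's barrier moves by -2.7 kcal/mol from M06-2X/def2-TZVP to ωB97M-V/def2-TZVP, the cyclopentyl member's by -2.6 kcal/mol; the gap, the cyclopentyl member's barrier less the tert-butyl member's, goes from +2.1 kcal/mol to +2.2 kcal/mol: a move of 0.1 kcal/mol.

Among 30 counted pairs that 33 reactions of the class form, a gap moves by 0.1 kcal/mol in the median where a barrier moves by 2.7 kcal/mol (sizes alone), and by 0.2 kcal/mol or less in eight pairs of ten; where the gap is called at M06-2X/def2-TZVP, in 12 pairs, the order holds at ωB97M-V/def2-TZVP in 12, turns in none and is too close to call in none; this pair is one of those counted.

When a further pair of the class is taken up, the gap at M06-2X/def2-TZVP carries over to ωB97M-V/def2-TZVP as it is, within 0.2 kcal/mol in eight cases of ten; against a gap's 0.1 kcal/mol, a barrier's own median move is 2.7 kcal/mol: twice as much or more; the 0.2 kcal/mol comes from the spread of the gaps' moves and says nothing of the error of either level.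

Here the gap moves by 0.1 kcal/mol, which is within the allowance of 0.2 kcal/mol; and the order stands: the lower barrier is the tert-butyl member's at M06-2X/def2-TZVP and at ωB97M-V/def2-TZVP.

How often such an estimate holds was counted on some computed cases of the class; for further cases it may hold less often.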